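Let us start with what the forecaster could see: the structures, the bonds that change, the level and the medium. It could see no number from the calculation, and neither the energy nor the shape of the saddle point was open to it. We write the step on the board: `CO[c:2]1o[cH:6][cH:1][cH:3]1.Fc1ccc(C[CH:7]=[O:8])cc1>>CO[C@:2]12O[C@H:6]([CH:1]=[CH:3]1)[O:8][C@@H:7]2Cc1ccc(F)cc1`.

The step drawn here, read from left to right, is a hetero-Diels-Alder reaction of a diene with a heterodienophile.

Partner A is `CO[c:2]1[cH:3][cH:1][cH:6]o1`, which bears C1, C2, C3 and C6, and partner B is `[O:8]=[CH:7]Cc1ccc(F)cc1`, which bears C7 and O8.

Let us read the drawing slowly. The ring of partner A holds five atoms: C2, C3, C1, C6 and one oxygen. C2 and C6 flank that ring oxygen, and C2 carries the methoxy group. C7 is the carbonyl carbon of partner B and O8 is its oxygen, while a methylene group links C7 to the fluorinated benzene ring. C2-C7 and C6-O8 are the two bonds that form, and the ring oxygen ends up bridging C2 and C6. In the product, C3-C1 rises to a double bond, C2-C3 and C1-C6 drop to single bonds, and C7-O8 drops to a single bond.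

The forecaster reasoned that the furan ring would have to surrender its ring stabilisation and that an unactivated aldehyde would be a weak partner. It reasoned that the methoxy group on C2 would push electron density toward C3 and C6, so that C6 would be the natural nucleophilic end. That end would have to bond to the aldehyde oxygen, and the forecaster concluded that charge matching would help the transition state little. It expected the cost of bringing two molecules together to add to the barrier as well.

Turning to the lengths, the forecaster judged that bonding to the carbonyl carbon would be the committed event. Bonding at C2 should leave positive character at C6 for the ring oxygen to stabilise, while the carbonyl oxygen should carry developing negative charge. The forecaster expected C2-C7 to be somewhat compressed and C6-O8 to stay long. It concluded that the lost ring stabilisation and the two new sigma bonds would balance, and that the transition state would be central.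

Now we go to the calculation, and we fix our convention before any energy: unless the sentence names something else, read every energy as free energy (low modes after Grimme, 1 M) at ωB97M-V/def2-TZVP on geometries from B3LYP-D3(BJ)/def2-SVP in the gas phase and every barrier as measured from the separated molecules.

What do the frontier orbitals of the two partners look like? Here the gap from the HOMO of partner B to the LUMO of partner A at B3LYP-D3(BJ)/def2-SVP, 7.5 eV, is larger than the gap from the HOMO of partner A to the LUMO of partner B at B3LYP-D3(BJ)/def2-SVP, 4.4 eV.

How high is the climb? We take it apart at the saddle point: the 31.1 kcal/mol of electronic energy to distort partner A, the 19.5 kcal/mol of electronic energy to distort partner B and the electronic interaction energy of -29.6 kcal/mol between them add up to the barrier of 21.0 kcal/mol in electronic energy above the separated molecules at B3LYP-D3(BJ)/def2-SVP in the gas phase.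

Moving to free energy, one set of structures, the saddle point and the minima on both sides as optimised at B3LYP-D3(BJ)/def2-SVP, gives a barrier in free energy (low modes after Grimme, 1 M) above the separated molecules in the gas phase of 35.5 kcal/mol at B3LYP-D3(BJ)/def2-SVP, 35.1 kcal/mol at M06-2X/6-31G(d), 38.7 kcal/mol at ωB97X-D/6-311+G(d,p), 37.1 kcal/mol at ωB97X-D/def2-SVP and 38.2 kcal/mol at ωB97M-V/def2-TZVP.

The blind forecast of 37.0 kcal/mol for the barrier in free energy (low modes after Grimme, 1 M) above the separated molecules at ωB97M-V/def2-TZVP//B3LYP-D3(BJ)/def2-SVP in the gas phase was 1.2 kcal/mol too low, which counts as a hit.

For the whole step, the calculation has a reaction energy of 14.6 kcal/mol in free energy (low modes after Grimme, 1 M) between the separate, relaxed molecules of the two sides at ωB97M-V/def2-TZVP//B3LYP-D3(BJ)/def2-SVP in the gas phase.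

What does the path look like? The path runs in one stage. At the transition state the reacting atoms form a ring of six atoms, in the endo arrangement.

Let us take the carbon-carbon bond now. The optimised structures have C2-C7 at 1.58 Å at the product end of the path and C2-C7 at 1.95 Å at the transition state.

The forecast of 2.05 Å for C2-C7 was 0.10 Å too long, which counts as a hit.

On the oxygen side, the same two points of the path have C6-O8 at 1.45 Å at the product end of the path and C6-O8 at 1.97 Å at the transition state.

The forecast of 2.40 Å for C6-O8 was 0.43 Å too long.

We want bond orders and charges next, so we say what they are: the bond orders are of Wiberg's kind, in the IAO basis and the charges are IAO charges, at B3LYP-D3(BJ)/def2-SVP.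

The two new bonds stand at a C2-C7 bond order of 0.52 at the transition state and a C6-O8 bond order of 0.38. Inside the furan ring we read a C3-C1 bond order of 1.61, a C2-C3 bond order of 1.17 and a C1-C6 bond order of 1.23. The carbonyl of partner B has a C7-O8 bond order of 1.36.

Where does the charge go? On the ring we pass from C6 with a charge of -0.03 e at the reactant end of the path to C6 with a charge of 0.18 e at the transition state. On the carbonyl we pass from O8 with a charge of -0.37 e at the reactant end of the path to O8 with a charge of -0.47 e at the transition state. Between the molecules, partner A has given up 0.29 e of charge at the transition state, and partner B has taken up 0.29 e of charge at the transition state.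

How far have the new bonds come at the saddle point? C2-C7 has made 58% of its change in bond order at the transition state, and C6-O8 has made 42% of its change in bond order. The two forming bonds have made 50% of their change in bond order on average.

The blind forecast that the transition state would be central holds: the saddle point is central.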